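I start with the drawing. The reactant is `O=[N+]([O-])c1cccc(/[CH:4]=[CH:1]\[CH2:6][O:2][CH:3]=[CH2:7])c1`. C4 carries an aryl ring, and that ring has a nitro group at its meta position. C4 is doubly bonded to C1, and the drawing has this double bond cis: the aryl ring on C4 and the methylene carbon C6 lie on the same side of it. C6 is bonded to the ether oxygen O2. O2 carries a vinyl group, C3 doubly bonded to C7, and C7 is a bare methylene end. I read this as an allyl vinyl ether.

Now the product: `[CH2:6]=[CH:1][C@H:4]([CH2:7][CH:3]=[O:2])c1cccc([N+](=O)[O-])c1`. I compare it with the reactant atom by atom. C7-C4 forms. O2-C6 breaks. C3-O2 rises to a double bond, and that gives the aldehyde group. C7-C3 drops to a single bond. C6-C1 rises to a double bond. C1-C4 drops to a single bond. C4 now holds the aryl ring, a vinyl group made of C1 and C6, and a chain that runs through C7 to C3. I count the reacting atoms: C4, C1, C6, O2, C3, C7. They make a ring of six atoms at the transition state.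

Where is the fork? The bonds are the same on both routes, and the product is the same too. The two paths go by their shape names, chair and boat. On the chair path the six atoms lie roughly as in the chair form of cyclohexane. On the boat path they lie roughly as in its boat form.

I take up a blind forecast made from the structures alone. The forecaster reasoned that a chair would keep the six atoms staggered. The forecaster thought that a boat would push C7 and C4 into eclipsed contacts. The forecaster reasoned that the cis double bond would force the aryl group into a pseudoaxial position in the chair. That group should sit more comfortably in the boat. The forecaster judged that this would narrow the gap between the paths. The forecaster expected that the chair path would still have the lower barrier, by a reduced margin.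

What follows is electronic energy at ωB97M-V/def2-TZVP on geometries from B3LYP-D3(BJ)/def2-SVP in the gas phase, with each barrier counted from the reactant at its lowest located minimum, wherever nothing else is named. The order of the two barriers: the blind forecast that the chair path would have the lower barrier holds: the barrier in electronic energy above the reactant at its lowest located minimum at ωB97M-V/def2-TZVP//B3LYP-D3(BJ)/def2-SVP in the gas phase on the boat path, 41.1 kcal/mol, is higher than that on the chair path, 36.1 kcal/mol. The blind forecast of 3.0 kcal/mol for the gap by which the chair path would lie below the other, both barriers taken in electronic energy above the reactant at its lowest located minimum at ωB97M-V/def2-TZVP//B3LYP-D3(BJ)/def2-SVP in the gas phase, came out 2.0 kcal/mol too small, which counts as a hit.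

Next I go to the saddle points and look at the two bonds drawn as forming and breaking. The bond orders are of Wiberg's kind, in the IAO basis, at B3LYP-D3(BJ)/def2-SVP.

I take the chair path. Its saddle point shows lengths of 2.40 Å for C7-C4 and 1.97 Å for O2-C6 at the chair transition state. Which bond has moved further? At the chair transition state, O2-C6 is further along than C7-C4.

Now the boat path. Its saddle point shows lengths of 2.48 Å for C7-C4 and 2.02 Å for O2-C6 at the boat transition state. I ask the same question there. At the boat transition state, C7-C4 is less advanced than O2-C6.

Do the two paths share their balance between these bonds? The two paths are about the same in the share of its change in bond order that C7-C4 has made and the share of its change in bond order that O2-C6 has made, all at the transition state. Where does each saddle point stand along its path? The transition state is central in both paths.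

Then the overall energy of the change: the reaction energy in electronic energy between the reactant and the product, each at its lowest located minimum at ωB97M-V/def2-TZVP//B3LYP-D3(BJ)/def2-SVP in the gas phase on the chair path, -16.2 kcal/mol, and that on the boat path, -16.2 kcal/mol, are about the same.

Now I put the two barriers side by side as one gap. In the calculation, the barrier in electronic energy above the reactant at its lowest located minimum at ωB97M-V/def2-TZVP//B3LYP-D3(BJ)/def2-SVP in the gas phase of the boat path lies 5.0 kcal/mol above that of the chair path. The chair path is favoured over the boat path, of the paths computed. The geometry level has its own pair of barriers, and I note them too: the barrier in electronic energy above the reactant at its lowest located minimum at B3LYP-D3(BJ)/def2-SVP in the gas phase on the boat path, 34.4 kcal/mol, is higher than that on the chair path, 30.9 kcal/mol.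

I set the two saddle points side by side. C7-C4 at the chair transition state, 2.40 Å, is shorter than that bond at the boat transition state, 2.48 Å, and O2-C6 at the boat transition state, 2.02 Å, is longer than that bond at the chair transition state, 1.97 Å.

Does the C7-C4 distance at the transition state go along with the barrier here?

In this pair the lower barrier in electronic energy above the reactant at its lowest located minimum at ωB97M-V/def2-TZVP//B3LYP-D3(BJ)/def2-SVP in the gas phase goes with the shorter C7-C4 distance at the transition state.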